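On the left of `Br[C:9]#[N+:7][O-:3].C/[CH:2]=[CH:6]/C>>C[C@@H:2]1[C:9](Br)=[N:7][O:3][C@H:6]1C`, a bromine sits on C9, and N7 joins C9 to O3 at the far end of the chain. The alkene carbons C2 and C6 each carry one methyl group and one hydrogen, and the two methyl groups stand trans across the double bond as drawn.

The step drawn here, read from left to right, is a 1,3-dipolar cycloaddition of a nitrile oxide to an alkene.

Which bonds change? Two bonds form, C9-C2 and O3-C6, and the product is a ring of five atoms. C2-C6 drops to a single bond, while C9-N7 is drawn triple on the left and double on the right.

How high should the barrier be? The forecaster reasoned that the bromine on C9 would slightly lower the frontier orbital energies of the dipole. It thought this would favour an alkene made mildly electron-rich by its two methyl groups. The forecaster argued that a methyl group at each forming bond end would work against the addition. It expected a barrier a bit higher than for a partner with fewer substituents.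

How far downhill should the step run? The forecaster reasoned that trading two pi bonds for two sigma bonds and a ring should release much energy. It expected the new ring to temper that somewhat, and it thought the bromine would do little.

Now the calculation. Energies are given in electronic energy at ωB97M-V/def2-TZVP//B3LYP-D3(BJ)/def2-SVP in the gas phase and a barrier is counted from the separated molecules, unless something else is named. For the saddle point the calculation gives a barrier that comes to 10.9 kcal/mol above the separated molecules, in electronic energy at ωB97M-V/def2-TZVP//B3LYP-D3(BJ)/def2-SVP in the gas phase. The blind forecast of 13.0 kcal/mol for the barrier in electronic energy above the separated molecules at ωB97M-V/def2-TZVP//B3LYP-D3(BJ)/def2-SVP in the gas phase was 2.1 kcal/mol too high.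

From where is that climb counted? The reactant end of the path is a complex of the two partners, a starting point of its own. Counted from there, the calculation finds a barrier that comes to 14.3 kcal/mol above the complex of the two partners, in electronic energy at ωB97M-V/def2-TZVP//B3LYP-D3(BJ)/def2-SVP in the gas phase. The two zeros also stand apart at the level used for the geometries. Counted from the complex of the two partners the barrier in electronic energy at B3LYP-D3(BJ)/def2-SVP in the gas phase is 5.1 kcal/mol higher than counted from the separated molecules. Keep basis-set superposition in mind: with a double-zeta basis, partners that sit close use each other's basis functions, so the complex and the saddle point both come out a few kcal/mol too low relative to the separated molecules.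

What do other levels give on the same structures? On the geometries optimised at B3LYP-D3(BJ)/def2-SVP, the saddle point's and those of the minima on both sides, the barrier in electronic energy above the separated molecules in the gas phase comes to 5.9 kcal/mol at B3LYP-D3(BJ)/def2-SVP, 7.5 kcal/mol at B3LYP-D3(BJ)/def2-TZVP, 13.8 kcal/mol at M06-2X/def2-TZVP, 12.7 kcal/mol at ωB97X-D/def2-TZVP and 10.9 kcal/mol at ωB97M-V/def2-TZVP. Set against the geometry's own level, in electronic energy in the gas phase, the change from B3LYP-D3(BJ)/def2-SVP to B3LYP-D3(BJ)/def2-TZVP//B3LYP-D3(BJ)/def2-SVP raises the barrier, counted from the separated molecules, by 1.6 kcal/mol. Likewise, in electronic energy in the gas phase, the change from B3LYP-D3(BJ)/def2-SVP to M06-2X/def2-TZVP//B3LYP-D3(BJ)/def2-SVP raises the barrier, counted from the separated molecules, by 7.9 kcal/mol. The last comparison reads the same way: in electronic energy in the gas phase, the change from B3LYP-D3(BJ)/def2-SVP to ωB97X-D/def2-TZVP//B3LYP-D3(BJ)/def2-SVP raises the barrier, counted from the separated molecules, by 6.8 kcal/mol.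

Where does the step lead? The path has a -56.0 kcal/mol reaction energy between the minima at the two ends of the path, in electronic energy at ωB97M-V/def2-TZVP//B3LYP-D3(BJ)/def2-SVP in the gas phase. The geometry's own level gives a -46.9 kcal/mol reaction energy between the minima at the two ends of the path, in electronic energy at B3LYP-D3(BJ)/def2-SVP in the gas phase. The calculation adds a -59.5 kcal/mol reaction energy between the separate, relaxed molecules of the two sides, in electronic energy at ωB97M-V/def2-TZVP//B3LYP-D3(BJ)/def2-SVP in the gas phase. The blind forecast of -42.0 kcal/mol for the reaction energy in electronic energy between the separate, relaxed molecules of the two sides at ωB97M-V/def2-TZVP//B3LYP-D3(BJ)/def2-SVP in the gas phase was 17.5 kcal/mol too high.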